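`C/[N:9]=[CH:7]/[CH:3]=[CH:2]\[O:6][C:4](=O)C1CCCC1>>C[N:9](/[CH:7]=[CH:3]\[CH:2]=[O:6])[C:4](=O)C1CCCC1`

`C[Si](C)(C)C[C:4](=O)[O:6]/[CH:2]=[CH:3]\[CH:7]=[N:9]\C>>C[Si](C)(C)C[C:4](=O)[N:9](C)/[CH:7]=[CH:3]\[CH:2]=[O:6]`

The pair shown is made of two reactions of a single class: from left to right as drawn, a 1,5-shift of an acyl group from oxygen to nitrogen each time.

The cyclopentyl member and the (trimethylsilyl)methyl member share one chain of O6, C2, C3, C7 and N9, with a methyl group on N9 and the acyl carbon C4 at the oxygen end. On the left-hand side of each stands an enol ester that also carries an imine: C4 is bonded to O6, O6 to C2, C2 is double-bonded to C3, C3 is singly bonded to C7, and C7 is double-bonded to N9. On the right-hand side stands an amide that also carries an aldehyde: C4 sits on N9, and O6 is the aldehyde oxygen on C2. In both reactions, N9-C4 forms and O6-C4 breaks. Along the chain, N9-C7 and C3-C2 each drop to a single bond, while C7-C3 and C2-O6 each rise to a double bond. The one group that is changed stands on C4: a cyclopentyl ring in the cyclopentyl member, a (trimethylsilyl)methyl group in the (trimethylsilyl)methyl member. On both sides it is bonded directly to C4, so it sits on an atom whose bonds change. In the (trimethylsilyl)methyl member, a methylene carbon lies between the silicon and C4.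

Structures are not part of the comparison: reactants and products are the gas-phase ones in both media; the level B3LYP-D3(BJ)/def2-SVP and electronic energy are common to the four reaction energies; which member has the lower, that is the more negative, reaction energy is said only for differences above 1.0 kcal/mol; right-hand side less left-hand side, taken between the reactant and the product, each at its lowest located minimum: that is either member's reaction energy.

The reaction energies in the gas phase are -7.8 kcal/mol (the cyclopentyl member) and -6.1 kcal/mol (the (trimethylsilyl)methyl member); the difference comes to 1.7 kcal/mol, and the lower value belongs to the cyclopentyl member.

Taken in a conductor-like polarizable continuum model of toluene, the reaction energy is -8.6 kcal/mol in the cyclopentyl member's case and -8.0 kcal/mol in the (trimethylsilyl)methyl member's; the two differ by 0.6 kcal/mol: too close to call.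

On paper, the (trimethylsilyl)methyl member's reaction forwards and the cyclopentyl member's backwards add up to an exchange, whose energy is the (trimethylsilyl)methyl member's reaction energy less the cyclopentyl member's.

The shifts from the gas phase to the conductor-like model of toluene are -0.8 kcal/mol (the cyclopentyl member) and -1.9 kcal/mol (the (trimethylsilyl)methyl member); the difference was +1.7 kcal/mol and becomes +0.6 kcal/mol: a change of 1.1 kcal/mol.

In this class, where 168 pairs of 147 reactions are counted, 0.6 kcal/mol is the median size of a difference's change, 1.0 kcal/mol that of a reaction energy's shift; in eight pairs out of ten the change is 1.2 kcal/mol or less; ranking is possible in the gas phase for 107 pairs: in the conductor-like model of toluene the ranking comes out the same in 95, opposite in none, too close to call in 12; this pair is part of that count.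

Looking ahead to the next pair of this class, estimate the difference in the conductor-like model of toluene by the one in the gas phase; eight times out of ten the two lie within 1.2 kcal/mol; the ranking is kept in 95 of 107 ranked pairs; single reaction energies are shifted more, but less than twice as much: 1.0 kcal/mol against 0.6 kcal/mol in the median; the counts compare one setting with the other and give no verdict on the continuum model.

In this pair the difference changes by 1.1 kcal/mol, within the rule's 1.2 kcal/mol; the ranking that can be given in the gas phase, with the cyclopentyl member lower, is too close to call in the conductor-like model of toluene.

How often such an estimate holds was counted on some computed cases of the class; for further cases it may hold less often.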